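The bonds to make and to break, named by their atom labels, can be read from `C[c:2]1[nH][c:9](O)[cH:7][c:1]1N>>C[C:2]12N[C:9]1(O)[CH:7]=[C:1]2N`. Sorted by what happens to the bonds, this step stands with steps that start from one molecule, from two public data sets, recomputed alike, in which likewise a carbon-carbon bond forms, an aromatic carbon-carbon bond becomes a double bond, two aromatic carbon-carbon bonds become single bonds and two aromatic carbon-nitrogen bonds become single bonds. For the class it counts which bonds change and which of them share an atom, nothing else in the molecule; no member has more than 9 non-hydrogen atoms.

The starting molecule is a substituted pyrrole, a five-membered ring of four carbons and one nitrogen, and that nitrogen bears a hydrogen. The one bond to form is C9-C2, and it joins the two carbons on either side of the ring nitrogen. C2 bears a methyl group and C9 a hydroxyl group. C1, the ring neighbour of C2, bears an amino group. C7 lies between C1 and C9 and bears a hydrogen. Around the ring, C9-C7 drops to a single bond and C2-C1 drops to a single bond, while C1-C7 rises to a double bond. The product is a bicycle: a new three-membered ring of two carbons and the nitrogen shares one carbon-carbon bond with a new four-membered ring of carbons alone. C2 and C9 are the two shared carbons, and each now has four bonds to non-hydrogen atoms. The double bond carries the amino group at C1 and the hydrogen at C7.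

On geometries from B3LYP-D3(BJ)/def2-SVP throughout: electronic energies in the gas phase, with barriers from the minimum at the reactant end of the path. 83.3 kcal/mol at B3LYP-D3(BJ)/def2-SVP, 80.9 kcal/mol at ωB97M-V/def2-TZVP: this step's barrier moves by -2.4 kcal/mol between the two. For that change the class's median is -2.7 kcal/mol over 60 steps computed alike; eight of ten lie between -3.5 kcal/mol and -1.8 kcal/mol; this step lies inside that span. To estimate the barrier at ωB97M-V/def2-TZVP of a next step computed alike, take its barrier at B3LYP-D3(BJ)/def2-SVP, add the median of the class and keep 0.9 kcal/mol as allowance; eight of ten or more of the counted steps lay inside. Left as it stands, this step's 83.3 kcal/mol at B3LYP-D3(BJ)/def2-SVP lies 2.4 kcal/mol from its barrier at ωB97M-V/def2-TZVP; once the median is added the distance is 0.3 kcal/mol (the sum: 80.6 kcal/mol): within the allowance. This step is itself among the 60 steps counted.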